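Exam question: for the step `CCO[C:10]([CH-:3][N+:8]#[C:9]C)=[C:1](C)[CH3:5]>>CCO/[C:10](=[CH:3]/[N:8]=[CH:9]/C)[C:1](C)=[CH2:5]`, trace the path from the reactant end to the product end and give the barrier.

Answer: the bond to be made is H5-C9, and the bond to be broken is H5-C5. The step drawn here, read from left to right, is a [1,6] shift of hydrogen from a methyl group, cis to the dipole on the far carbon of the vinyl group, to the nitrile carbon of a C-vinyl nitrile ylide, giving a 2-azatriene.

Read the reactant atom by atom. C1 carries two methyl groups, and C5 is the carbon of one of them, with H5 among its three hydrogens. C1 is double-bonded to C10, and C10 carries the ethoxy group and C3. C3 holds one hydrogen and the negative formal charge. N8 stands next to C3 and holds the positive formal charge. C9 lies on the far side of N8 and carries a methyl group. The chain from C5 to C9 runs over C1, C10, C3 and N8, six atoms in all.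

Now read the product. It has no formal charges. The former H5 is bonded to C9, and C5 is a methylene end on C1. The other methyl group stays on C1, and the ethoxy group stays on C10. In both structures the heavy atoms keep their neighbours, and H5 alone changes its partner. As drawn, C5-C1 rises to a double bond, C10-C3 rises to a double bond, N8-C9 drops from a triple to a double bond and C1-C10 drops to a single bond in the same step.

Two conventions hold for all that comes next. What follows is electronic energy at B3LYP-D3(BJ)/def2-SVP in the gas phase, with each barrier counted from the minimum at the reactant end of the path, wherever nothing else is named. The bond orders are of Wiberg's kind, in the IAO basis.

Along the path the atoms to watch are H5, C5 and C9: 24% of the way along the stretch of the path in which the bonds change, the electronic energy at B3LYP-D3(BJ)/def2-SVP in the gas phase lies 8.3 kcal/mol above the minimum at the reactant end of the path; H5-C9 measures 1.88 Å (bond order 0.10), H5-C5 measures 1.13 Å (0.85).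

How high is the barrier? The calculation gives the step a barrier that comes to 11.7 kcal/mol in electronic energy above the minimum at the reactant end of the path at B3LYP-D3(BJ)/def2-SVP in the gas phase. Beside it stands a barrier that comes to 16.3 kcal/mol in electronic energy above the minimum at the reactant end of the path at ωB97M-V/def2-TZVP//B3LYP-D3(BJ)/def2-SVP in the gas phase.

Where does the transition state lie? The transition state comes at 53% of the stretch of the path in which the bonds change. At that point the two bonds to read are H5-C9 and H5-C5: 53% of the way along the stretch of the path in which the bonds change, the electronic energy at B3LYP-D3(BJ)/def2-SVP in the gas phase lies 11.7 kcal/mol above the minimum at the reactant end of the path; H5-C9 measures 1.47 Å (bond order 0.35), H5-C5 measures 1.28 Å (0.57).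

The point at 53% of that stretch is not the path's end: its energy stands 28.9 kcal/mol above the minimum at the product end of the path. The step comes with a -17.2 kcal/mol reaction energy in electronic energy between the minima at the two ends of the path at B3LYP-D3(BJ)/def2-SVP in the gas phase.

Is this transition state early or late? Early or late is judged here by the bond orders: on average the two forming and breaking bonds have come 39% of their way at the transition state (early under 40%, late over 60%), which makes it early; the place on the way, in per cent of the stretch, is a second measure. The path has a single stage.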